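Take nothing on trust, and begin with the drawing. The reaction as drawn is `CO[C:3](=[CH2:9])[N-:1][N+:6]#[C:4]c1cc(F)cc(F)c1>>CO[C:3]1=[N:1][N:6]=[C:4](c2cc(F)cc(F)c2)[CH2:9]1`. On the left, C3 carries a methoxy group, holds a double bond to the methylene carbon C9 and a single bond to N1. N1 bears the formal negative charge, and its neighbour N6 bears the formal positive charge. N6 is triply bonded to C4, and C4 carries an aryl ring with two fluorine atoms, both meta to the ring carbon attached to C4. The two carbons at the ends of the chain are therefore C9, with its two hydrogens, and C4, with its aryl ring. As drawn, from left to right, this step is a 1,5-electrocyclisation of an N-vinyl nitrile imine.

The right side of the drawing holds a five-membered ring. Its members are C3, N1, N6, C4 and C9. One bond forms: C4-C9 is the new bond. C3-C9 drops to a single bond, and N1-C3 rises to a double bond. C4-N6 is drawn triple on the left and double on the right, while N1-N6 is drawn single on both sides. The methoxy group stays on C3 and the aryl ring stays on C4. A drawing shows two ends; the way between them has to come from the calculation.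

Unless something else is named, barriers are counted from the minimum at the reactant end of the path and given in electronic energy, in the gas phase, at B3LYP-D3(BJ)/def2-SVP. The bond orders are of Wiberg's kind, in the IAO basis. Along the path the bonds change in one stage.

Where on the way does the transition state lie? 27% of the stretch of the path in which the bonds change lies before the transition state. How far has C4-C9 changed at that saddle point? At the transition state the forming bond stands at 24% of its change in bond order; under 40% counts as early and over 60% as late, so it is early; the per cent of the stretch measures something else, the place on the way. How long is C4-C9, and how high does the energy stand? 27% into the stretch of the path in which the bonds change, the electronic energy at B3LYP-D3(BJ)/def2-SVP in the gas phase stands at 13.4 kcal/mol above the minimum at the reactant end of the path; C4-C9 is 2.51 Å long (bond order 0.28). The climb itself is a barrier that comes to 13.4 kcal/mol above the minimum at the reactant end of the path, in electronic energy at B3LYP-D3(BJ)/def2-SVP in the gas phase. Beside it stands a barrier that comes to 10.7 kcal/mol above the minimum at the reactant end of the path, in electronic energy at ωB97M-V/def2-TZVP//B3LYP-D3(BJ)/def2-SVP in the gas phase.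

C4 and C9 remain the atoms to watch. What has become of C4-C9 at the next place worth checking? 74% into the stretch of the path in which the bonds change, the electronic energy at B3LYP-D3(BJ)/def2-SVP in the gas phase stands at 8.0 kcal/mol below the minimum at the reactant end of the path; C4-C9 is 1.96 Å long (bond order 0.81). The point at 74% of that stretch is not the path's end: its energy stands 38.9 kcal/mol above the minimum at the product end of the path. Overall, the calculation finds a reaction energy that comes to -46.9 kcal/mol between the minima at the two ends of the path, in electronic energy at B3LYP-D3(BJ)/def2-SVP in the gas phase. With the geometries unchanged, a better level, ωB97M-V/def2-TZVP, gives this step a reaction energy of -58.4 kcal/mol.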